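Which bonds have to be made and broken in `CC(C)C[C:1]1=[CH:5][CH2:7][CH2:6]1>>CC(C)C[C:1]([CH:5]=[CH2:7])=[CH2:6]`? Look at the left side. You have a four-membered carbon ring with one double bond in it, and an isobutyl group hangs on the ring carbon C1. Now look at the right side. The ring is gone, and you have an open chain of four carbons with two double bonds. So one ring bond has to break. Which one? Walk along the ring: C1 is joined to C5 by the double bond, C5 is joined to C7, C7 to C6, and C6 to C1. In the product, C6 and C7 stand at the two ends of the chain, with no link between them. So C7-C6 breaks.

What is made, then? No bond forms between atoms that were apart. What you get are double bonds made out of single ones. C7-C5 rises to a double bond. C1-C6 rises to a double bond. And the double bond of the reactant? C5-C1 drops to a single bond. Count the bond lines among these four carbons, a double bond counting as two: five on the left, five on the right.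

Does a hydrogen move? No: C5 carries one hydrogen on both sides, and C6 and C7 carry two on both sides. Does the isobutyl group take part? Its own bonds stay as drawn, and it stays on C1, which now stands inside the chain, between C5 and C6. Reactant and product are isomers, and what you have in front of you is the ring opening of a cyclobutene to a conjugated diene.

How high is the barrier to this ring opening? Each number in a solvent rests on single points at the gas-phase geometries, in electronic energy at B3LYP-D3(BJ)/def2-SVP, and is set against the gas phase; the barrier is counted from the minimum at the reactant end of the path; up to 0.5 kcal/mol counts as about the same. For the opening of this ring the calculation gives a barrier of 35.4 kcal/mol in the gas phase. The conductor-like model lowers the barrier by 0.2 kcal/mol in acetonitrile and lowers it by 0.1 kcal/mol in toluene: both count as about the same as in the gas phase. SMD raises the barrier by 0.9 kcal/mol in acetonitrile and raises it by 1.1 kcal/mol in toluene. The two continuum models part most for toluene: SMD gives a barrier 1.2 kcal/mol higher than the conductor-like model. By charge is meant the IAO charge. The labelled atoms are the ring carbons C1, C5, C6 and C7 of the reactant, and at them C7-C6 breaks, C5-C1 drops to a single bond, C7-C5 rises to a double bond and C1-C6 rises to a double bond. The labelled atoms bear about as much charge, whatever its sign, at the transition state as at the reactant end of the path. Take 100 steps computed alike whose labelled atoms bear about as much charge, signs aside, at the transition state: acetonitrile in the conductor-like model lowers the barrier in 55 of them, leaves it about the same in 33 and raises it in 12; this step is among the 33 with about the same barrier; in SMD acetonitrile raises this step's barrier.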